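`COC(=O)[C:3]1=[C:1](OC(C)C)[O:5][C:9](=[O:6])[C:4]1=[O:7]`

An isopropoxy group sits on C1 and a methyl ester group on C3, the two carbons of the ring double bond in the reactant of this step: `COC(=O)[C:3]1=[C:1](OC(C)C)[O:5][C:9](=[O:6])[C:4]1=[O:7]>>COC(=O)[C:3]([C:1](OC(C)C)=[O:5])=[C:4]=[O:7].[C-:9]#[O+:6]`. As drawn, from left to right, this step is a loss of carbon monoxide from a furan-2,3-dione to an alpha-oxoketene.

The reactant `COC(=O)[C:3]1=[C:1](OC(C)C)[O:5][C:9](=[O:6])[C:4]1=[O:7]` contains a five-membered ring of C1, C3, C4, C9 and O5, with O5 as its one ring oxygen. Going round the ring, C1 is bonded to O5, and O5 links C1 to C9. C9 is a carbonyl carbon with O6 doubly bonded to it, and it is joined to C4, a second carbonyl carbon, which carries O7. C4 is bonded in turn to C3, which is doubly bonded to C1. The two carbonyl carbons are therefore neighbours in the ring, and C9 has just three neighbours: O5, O6 and C4. C1 bears two oxygens, O5 and the isopropoxy oxygen, while C3 has three carbon neighbours: C1, C4 and the ester carbon.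

Two bonds break in this step, O5-C9 and C9-C4, and both belong to the ring. No bond forms. The ring opens, and C9 and O6 make up the separate molecule `[C-:9]#[O+:6]`. C9-O6, a double bond in the reactant, is drawn as a triple bond there, with a formal negative charge on C9 and a formal positive charge on O6. O5-C1 rises to a double bond. C3-C1 drops to a single bond. C4-C3 rises to a double bond. In the open-chain product `COC(=O)[C:3](=[C:4]=[O:7])[C:1](=[O:5])OC(C)C`, C3 is the ketene carbon that bears the methyl ester group and the new isopropyl ester group, whose carbonyl is C1 with O5.

On geometries from B3LYP-D3(BJ)/def2-SVP throughout: electronic energies in the gas phase, with barriers from the reactant at its lowest located minimum. From B3LYP-D3(BJ)/def2-SVP to ωB97M-V/def2-TZVP this step's barrier goes from 20.7 kcal/mol to 20.1 kcal/mol: by -0.6 kcal/mol. Over 219 steps of the class, computed alike, that change has a median of -0.5 kcal/mol; its middle eight tenths run from -2.4 kcal/mol to +0.3 kcal/mol: this step lies inside that span. Between B3LYP-D3(BJ)/def2-SVP and ωB97M-V/def2-TZVP the class's median move is small, -0.5 kcal/mol: on a next step of this class computed alike it is the allowance that counts: 1.9 kcal/mol around the barrier at B3LYP-D3(BJ)/def2-SVP with the median added, as in eight of ten or more of these steps. For this step the sum is 20.2 kcal/mol and the barrier at ωB97M-V/def2-TZVP 20.1 kcal/mol: 0.1 kcal/mol apart, within the allowance.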